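Which groups sit at the reacting atoms? In the alpha-oxoketene `COC[C:6](=[C:10]=[O:9])[C:2](C)=[O:8]`, the central ketene carbon C10 is bonded to O9 and to C6. C6 also bears a methoxymethyl group and the acetyl carbon C2, whose oxygen is O8. In the alkyne `CO[C:1]#[CH:4]`, C1 bears a methoxy group and C4 a hydrogen.

What do these atoms become? They become `COC[c:6]1[c:10](=[O:9])[cH:4][c:1](OC)[o:8][c:2]1C`. That molecule holds a six-membered ring. The new bonds are O8-C1 and C10-C4. O8-C2 drops to a single bond, C6-C10 drops to a single bond, C1-C4 drops to a double bond, and C2-C6 rises to a double bond. The step drawn here, read from left to right, is a [4+2] cycloaddition of an alpha-oxoketene with an alkyne to a 4H-pyran-4-one.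

How high should the barrier be? The forecaster reasoned that C10 was a strong electrophile. It argued that the methoxy oxygen pushed electron density onto C4. C4 should then attack C10, and O8 should trap C1. The forecaster judged that this push-pull match would keep the barrier below that of a neutral cycloaddition of two hydrocarbons.

How much energy should the step release? The forecaster expected a very negative reaction energy. Two new bonds would replace a triple bond and a cumulated double bond, and the new ring should gain delocalization.

How high is the climb? What follows is electronic energy at ωB97M-V/def2-TZVP on geometries from B3LYP-D3(BJ)/def2-SVP in the gas phase wherever nothing else is named, with each barrier counted from the separated molecules. The saddle point shows a barrier in electronic energy above the separated molecules at ωB97M-V/def2-TZVP//B3LYP-D3(BJ)/def2-SVP in the gas phase that comes to 10.7 kcal/mol. The blind forecast of 14.0 kcal/mol for the barrier in electronic energy above the separated molecules at ωB97M-V/def2-TZVP//B3LYP-D3(BJ)/def2-SVP in the gas phase came out 3.3 kcal/mol too high.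

Does that figure depend on the level of theory? Keeping the structures of the saddle point and of the minima on both sides as B3LYP-D3(BJ)/def2-SVP gave them, the barrier in electronic energy above the separated molecules in the gas phase is 4.3 kcal/mol at B3LYP-D3(BJ)/def2-SVP, 8.9 kcal/mol at B3LYP/6-31G(d), 10.6 kcal/mol at ωB97X-D/6-311+G(d,p), 8.2 kcal/mol at ωB97X-D/def2-SVP and 10.7 kcal/mol at ωB97M-V/def2-TZVP.

How far do three of these levels stand from the one that supplied the geometries? Taking them in turn, set against B3LYP-D3(BJ)/def2-SVP, B3LYP/6-31G(d)//B3LYP-D3(BJ)/def2-SVP raises the barrier, counted from the separated molecules, by 4.6 kcal/mol, both in electronic energy in the gas phase. Next, set against B3LYP-D3(BJ)/def2-SVP, ωB97X-D/def2-SVP//B3LYP-D3(BJ)/def2-SVP raises the barrier, counted from the separated molecules, by 3.9 kcal/mol, both in electronic energy in the gas phase. The third comparison reads the same way: set against B3LYP-D3(BJ)/def2-SVP, ωB97X-D/6-311+G(d,p)//B3LYP-D3(BJ)/def2-SVP raises the barrier, counted from the separated molecules, by 6.3 kcal/mol, both in electronic energy in the gas phase.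

Where does the step lead? The blind forecast of -56.0 kcal/mol for the reaction energy in electronic energy between the separate, relaxed molecules of the two sides at ωB97M-V/def2-TZVP//B3LYP-D3(BJ)/def2-SVP in the gas phase came out 16.5 kcal/mol too high. The calculation finds a -72.5 kcal/mol reaction energy in electronic energy between the separate, relaxed molecules of the two sides at ωB97M-V/def2-TZVP//B3LYP-D3(BJ)/def2-SVP in the gas phase. The path shows a -64.3 kcal/mol reaction energy in electronic energy between the minima at the two ends of the path at ωB97M-V/def2-TZVP//B3LYP-D3(BJ)/def2-SVP in the gas phase. The geometry's own level gives a -67.8 kcal/mol reaction energy in electronic energy between the minima at the two ends of the path at B3LYP-D3(BJ)/def2-SVP in the gas phase.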